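Student: How high is the barrier of this ring closure, and from where is it counted?

Tutor: Start with the drawn structures. In `COC(=O)C[N+:6](=[CH2:8])[O-:7]` the reacting atoms are the methylene carbon C8, the positively charged nitrogen N6 and the negatively charged oxygen O7. N6 also carries a methylene group that leads on to a methyl ester, so the ester stands one carbon away from the three reacting atoms. In `C[C:5]#[CH:2]` the terminal carbon C2 bears a hydrogen, and C5 bears a methyl group. C8-C2 forms and O7-C5 forms, and the product `COC(=O)C[N:6]1[CH2:8][CH:2]=[C:5](C)[O:7]1` is a five-membered ring. C8-N6 drops to a single bond, and C2-C5 drops to a double bond.

From the structures alone, the forecaster reasoned that the ester could pull only mildly on the nitrogen. It reasoned that propyne is neither strongly polarised nor strongly matched in its orbitals to its partner. The barrier should therefore sit in the middle of the range for such cycloadditions. For the reaction energy, the forecaster argued that two pi bonds are traded for two sigma bonds, so a strong release of energy was expected.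

Now to the energies, and a convention comes before them: energies are given in electronic energy at ωB97M-V/def2-TZVP//B3LYP-D3(BJ)/def2-SVP in the gas phase, unless something else is named, and a barrier is counted from the separated molecules. For this saddle point the calculation gives a barrier in electronic energy above the separated molecules at ωB97M-V/def2-TZVP//B3LYP-D3(BJ)/def2-SVP in the gas phase that comes to 10.9 kcal/mol. On the height of the climb, the blind forecast of 13.0 kcal/mol for the barrier in electronic energy above the separated molecules at ωB97M-V/def2-TZVP//B3LYP-D3(BJ)/def2-SVP in the gas phase lies 2.1 kcal/mol over the calculated value. The two sides of the equation are separated by a -54.6 kcal/mol reaction energy in electronic energy between the separate, relaxed molecules of the two sides at ωB97M-V/def2-TZVP//B3LYP-D3(BJ)/def2-SVP in the gas phase. The blind forecast of -42.0 kcal/mol for the reaction energy in electronic energy between the separate, relaxed molecules of the two sides at ωB97M-V/def2-TZVP//B3LYP-D3(BJ)/def2-SVP in the gas phase lies 12.6 kcal/mol over the calculated value.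

Your second question concerns the starting point. The two partners can meet in a complex on the way to the saddle point, and that complex is another zero, which leads to a barrier in electronic energy above the complex of the two partners at ωB97M-V/def2-TZVP//B3LYP-D3(BJ)/def2-SVP in the gas phase that comes to 15.9 kcal/mol. At the level of the geometry itself, counted from the complex of the two partners the barrier in electronic energy at B3LYP-D3(BJ)/def2-SVP in the gas phase is 7.2 kcal/mol higher than counted from the separated molecules. The depth of the complex is no sharp number here: in a double-zeta basis close partners borrow each other's basis functions, and that lowers both the complex and the transition state by a few kcal/mol against the separated molecules.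

The last thing to vary is the level of theory on fixed geometries: keeping the structures of the saddle point and of the minima on both sides as B3LYP-D3(BJ)/def2-SVP gave them, the barrier in electronic energy above the separated molecules in the gas phase is 5.5 kcal/mol at B3LYP-D3(BJ)/def2-SVP, 4.2 kcal/mol at B3LYP-D3(BJ)/6-31G(d), 4.7 kcal/mol at PBE0-D3(BJ)/def2-SVP, 12.9 kcal/mol at ωB97X-D/def2-TZVP and 10.9 kcal/mol at ωB97M-V/def2-TZVP. Each can be set against the geometry's own level. With the other double-zeta basis, set against B3LYP-D3(BJ)/def2-SVP, B3LYP-D3(BJ)/6-31G(d)//B3LYP-D3(BJ)/def2-SVP lowers the barrier, counted from the separated molecules, by 1.3 kcal/mol, both in electronic energy in the gas phase. For the other functional in the same basis, set against B3LYP-D3(BJ)/def2-SVP, PBE0-D3(BJ)/def2-SVP//B3LYP-D3(BJ)/def2-SVP moves the barrier, counted from the separated molecules, by 0.8 kcal/mol, which counts as about the same, both in electronic energy in the gas phase. Finally, set against B3LYP-D3(BJ)/def2-SVP, ωB97X-D/def2-TZVP//B3LYP-D3(BJ)/def2-SVP raises the barrier, counted from the separated molecules, by 7.4 kcal/mol, both in electronic energy in the gas phase.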